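We put the step on the board, `CN(C)[C@H]1CS[C@@H]([C:5](c2ccccc2)=[O:2])SC1.[RuH2:1]<-1<-2(<-[C-]#[O+])<-[NH:6](CC[P]2(C)C)CC[P]1(C)C>>CN(C)[C@H]1CS[C@@H]([C@H:5](c2ccccc2)[O-:2])SC1.[RuH+:1]<-1<-2(<-[NH:6](CC[P]1(C)C)CC[P]2(C)C)<-[C-]#[O+]`, and read the change first: as drawn, C5-H1 forms while Ru1-H1 breaks. The drawing shows a hydride transfer from ruthenium to a carbonyl carbon, which gives an ion pair. In the starting complex Ru1 holds carbon monoxide and an amine pincer with two dimethylphosphino arms, and we count a second hydride on Ru1 besides H1, with H6 on N6. The acceptor is a ketone, with O2 on C5, and C5 also carries a phenyl group and a sulfur-containing ring that bears a dimethylamino group. Both geometries and energies were taken from a neural network potential named OrbMol v2. The two molecules lie together as a single complex at the start.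

The forecaster was given the structures, the type of step, the method and a remark on the start, but no number. The forecaster reasoned that the hydrides on Ru1, set opposite each other, each weakened the other's bond, which left H1 unusually hydridic and ready to go. It judged that the phosphine arms and the central amine made the metal electron-rich despite some withdrawal by the carbon monoxide, and that the remaining hydride and the pincer would support the cationic fragment once H1 had left. It saw the ketone as a good acceptor, tempered a little by the phenyl group and helped by the neighbouring carbon with its sulfurs, which withdrew inductively and stabilised the developing alkoxide. It expected H6 to form a hydrogen bond to O2, guide the carbonyl towards H1 and keep the charges together with H6 still untransferred, a contact it thought vital in the gas phase, where separating charges is costly. It reasoned that the barrier left out the cost of bringing the partners together, yet charge separation still demanded some energy, and it expected a modest climb. It took the step to be roughly thermoneutral or mildly uphill, with a slightly early to central saddle that kept H1 nearer Ru1, with C5-H1 still long and Ru1-H1 only moderately stretched.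

Now we turn to the calculation. OrbMol v2 was fitted to ωB97M-V/def2-TZVPD; a small network trained at this level on similar steps corrected the electronic energies. Zero-point energy is left out of the electronic energies, and a hydrogen moves in this step. Barriers are counted from the first minimum, in gas-phase electronic energy. We read off a 6.0 kcal/mol barrier. The barrier starts from one arrangement and conformer of the partners, and a lower one is not ruled out. The forecast of 8.0 kcal/mol for the barrier ended up 2.0 kcal/mol too high. End minus start comes to -0.3 kcal/mol, and the two count as level.

We follow the moving hydrogen next. At the saddle point C5-H1 is 1.65 Å, and the forecast of 1.60 Å for C5-H1 at the saddle came out 0.05 Å too short. Ru1-H1 is 1.77 Å at the saddle point, and the guess of 1.84 Å for Ru1-H1 at the transition state proved 0.07 Å too long. In plain distance H1 lies nearer C5 at the saddle, so on that measure the guess that it would stay nearer Ru1 did not hold. We turn to the amine side. O2···H6 is 1.93 Å at the transition state, and N6-H6 is 1.03 Å in the transition state. We write the angles beside these. The angle Ru1-H1-C5 is 147° in the transition structure, and the angle N6-H6-O2 measures 149° at the saddle. The carbonyl and the pincer give us our last readings. O2-C5 is 1.25 Å in the transition state, and at the saddle point Ru1-N6 measures 2.18 Å.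

We finish with the product form. At the end H1 still bridges to Ru1, although the drawing gives no bond. At the end H6 is still on N6 and holds O2, and the two ions lie together as a pair. No bond lengths are given for the start and the end, as too few were checked. Just this one step of the cycle was computed.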